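Two bonds have to be made in `O=c1o[cH:7][cH:6][cH:9][cH:2]1.CN(C)[CH:1]=[CH2:4]>>CN(C)[C@@H:1]1[C@@H:7]2OC(=O)[C@@H:2]([CH:9]=[CH:6]2)[CH2:4]1`: C2-C4 and C7-C1, and the drawing breaks no connection between atoms. The reactants are `O=c1cccco1`, an unsaturated six-membered lactone, and `C=CN(C)C`, an alkene with an amino group on one of its carbons, and the product is `CN(C)[C@H]1C[C@@H]2C=C[C@H]1OC2=O`.

As drawn, from left to right, this step is a Diels-Alder reaction of a 2-pyrone with an alkene.

The lactone ring of the cyclic reactant holds an unbroken chain of four carbons, C2, C9, C6 and C7, each bearing one hydrogen. The two ends of that chain, C2 and C7, are the atoms that take up new bonds. C2 stands next to the carbonyl carbon of the ring, and C7 is bonded to the ring oxygen, which links the chain to that same carbonyl carbon. The carbonyl carbon and the ring oxygen keep their connections throughout. In the open-chain reactant, C1 and C4 are the two carbons of the double bond. C1 bears the dimethylamino group and one hydrogen, and C4 is a methylene end with two hydrogens and no other group.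

The labels pair these ends in one particular way. C2, the carbon next to the carbonyl, is joined to the methylene end C4. C7, the carbon on the ring oxygen, is joined to C1, the carbon with the amino group. The product thus has the nitrogen-bearing carbon bonded directly to the oxygen-bearing carbon.

The other bonds of the reacting atoms are reorganised as drawn. C2-C9 and C6-C7 drop to single bonds, C9-C6 rises to a double bond, and C4-C1 drops to a single bond. C2 and C7 become bridgehead atoms, each still carrying one hydrogen. Three bridges of two atoms link them: the carbonyl carbon with the ring oxygen, C9 with C6, and C4 with C1. The product is drawn with a defined configuration at C1, C2 and C7.

These structures settle which atoms end up connected. They leave open how far each new bond has come at the saddle point. That question belongs to the path followed from the saddle point down to both ends.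

How far a bond has come means the share that it has made of its change in Wiberg bond order between the path's two ends; energies are electronic, at B3LYP-D3(BJ)/def2-SVP, in the gas phase, counted from the complex of the two partners.

The barrier comes to 26.5 kcal/mol, the reaction energy to -10.1 kcal/mol.

At the saddle point C2-C4 measures 1.90 Å (bond order 0.58) and C7-C1 measures 2.57 Å (bond order 0.24).

At the saddle point the two forming bonds have come 43% of their way on the mean; its class, 181 steps computed alike, has a median of 40%, with eight of ten from 37% to 43%: this step lies at the upper edge of that span, within a point of its end.

Cut in two at their median reaction energy, -14.4 kcal/mol, these steps stand so: the more downhill half has its saddle points at a median of 40%, the other half at 41%: within a point of each other: in this class the two halves do not part; this step is of the less downhill half.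

Three classes, computed alike and ordered by their median reaction energies, each with that median and, behind it, the median of how far the bonds have come at its saddle points: an intramolecular Diels-Alder reaction, 342 steps: -36.4 kcal/mol, 35%; this step's class, 181 steps: -14.4 kcal/mol, 40%; a [1,7]-sigmatropic hydrogen shift, 381 steps: -0.7 kcal/mol, 50%.

On a next step of this step's class allow for 3 points to either side of the class's median: eight of ten or more of its steps lie within that. On the same geometries the more reliable ωB97M-V/def2-TZVP gives this step a barrier of 30.6 kcal/mol and a reaction energy of -17.8 kcal/mol. At ωB97M-V/def2-TZVP the median reaction energy for this step's class would be about -21 kcal/mol in place of -14.4 kcal/mol.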